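`FC(F)[C@@H:7]([CH2:5][CH:6]=[CH2:1])[CH:9]=[CH2:8]`

A: Start with the bonds. C1-C8 forms and C5-C7 breaks. Around them, C6-C5 rises to a double bond and C7-C9 rises to a double bond, while C1-C6 drops to a single bond and C9-C8 drops to a single bond.

B: Show me the molecule, labels included.

A: The reactant is `FC(F)[C@@H:7]([CH2:5][CH:6]=[CH2:1])[CH:9]=[CH2:8]`. C7 carries the difluoromethyl group, the vinyl arm C9 and C8, and the allyl arm that runs from C5 through C6 to C1. The two terminal methylene carbons, C1 and C8, are the ones that meet.

B: And what comes out?

A: The product is `FC(F)/[CH:7]=[CH:9]/[CH2:8][CH2:1][CH:6]=[CH2:5]`. The difluoromethyl group now stands on an alkene carbon, and a terminal alkene remains at the other end of the chain.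

B: What shape do the reacting atoms take at the saddle point?

A: They form a ring of six atoms, C1, C6, C5, C7, C9 and C8, and its shape is a boat.

B: Then the open questions. How high is the barrier, and how does the number differ when other levels are applied as single points to the optimised saddle point and minima?

A: The convention comes before any energy: the level is B3LYP-D3(BJ)/def2-SVP in the gas phase and the energies are given in electronic energy, unless something else is named; a barrier is counted from the reactant at its lowest located minimum.

B: Take the shifts before the barriers. Same method name twice, two basis sets. What does the one with the Pople-type basis do?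

A: For this saddle point, in electronic energy in the gas phase, the change from B3LYP-D3(BJ)/def2-SVP to M06-2X/6-31G(d)//B3LYP-D3(BJ)/def2-SVP raises the barrier, counted from the reactant at its lowest located minimum, by 5.9 kcal/mol.

B: And the one with the triple-zeta basis?

A: There, in electronic energy in the gas phase, the change from B3LYP-D3(BJ)/def2-SVP to M06-2X/def2-TZVP//B3LYP-D3(BJ)/def2-SVP raises the barrier, counted from the reactant at its lowest located minimum, by 5.3 kcal/mol.

B: Now the barriers themselves, in the same order of levels.

A: As computed, the barrier in electronic energy above the reactant at its lowest located minimum in the gas phase, always with the saddle point and the minima on both sides as optimised at B3LYP-D3(BJ)/def2-SVP, comes to 39.5 kcal/mol at B3LYP-D3(BJ)/def2-SVP, 45.4 kcal/mol at M06-2X/6-31G(d) and 44.9 kcal/mol at M06-2X/def2-TZVP.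

B: What about the two sides of the reaction? Reactant and product each hold two alkenes and the same number of carbon-carbon single bonds, as drawn. What does the geometry's own level give?

A: The calculation finds a reaction energy in electronic energy between the separate, relaxed molecules of the two sides at B3LYP-D3(BJ)/def2-SVP in the gas phase that comes to 0.1 kcal/mol.

B: And the two single-point levels?

A: The next level yields a reaction energy in electronic energy between the separate, relaxed molecules of the two sides at M06-2X/6-31G(d)//B3LYP-D3(BJ)/def2-SVP in the gas phase that comes to 0.9 kcal/mol.

B: The last one?

A: It returns a reaction energy in electronic energy between the separate, relaxed molecules of the two sides at M06-2X/def2-TZVP//B3LYP-D3(BJ)/def2-SVP in the gas phase that comes to -0.1 kcal/mol.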